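`CC[N+:4]([BH-:6](C)C)=[C:9](C)C`

Two methyl groups sit on the boron atom B6, which also carries the hydrogen H6, and two more sit on C9, the carbon of the double bond to N4, a nitrogen that bears an ethyl group: `CC[N+:4]([BH-:6](C)C)=[C:9](C)C>>CC[N:4]([B:6](C)C)[CH:9](C)C`. The step drawn here, read from left to right, is a hydride shift from boron to carbon in the Lewis adduct of a borane and an imine. The step starts from the Lewis adduct of the borane and the imine, and the B-N bond stays; the saddle point and the path are computed here for that adduct alone, in the gas phase. The reactant `CC[N+:4]([BH-:6](C)C)=[C:9](C)C` is a single molecule with two formal charges, positive at N4 and negative at B6, and B6 carries four bonds. The product `CC[N:4]([B:6](C)C)[CH:9](C)C` is an uncharged aminoborane, an isomer of the reactant, with three bonds at B6. Its nitrogen N4 bears an isopropyl group, whose methine carbon is C9. On the product side H6-C9 is the new bond, and B6-H6 is gone. C9-N4 drops to a single bond, and the formal charges at N4 and B6 are absent from the product as drawn. C9 carries four single bonds there. Each reaction energy is the difference between the reactant and the product, each at its lowest located minimum: what the product side has, less what the reactant side has; the geometries, the harmonic frequencies and the energies all come from one level, B3LYP-D3(BJ)/def2-SVP in the gas phase; in this class one molecule becomes another. This step's reaction energy: -29.6 kcal/mol in electronic energy, -27.9 kcal/mol with zero-point energy; the correction is +1.7 kcal/mol. Every vibration keeps some energy even at absolute zero, its zero-point energy; no molecule is gained or lost here, so the correction reflects stiffer or softer vibrations, not more or fewer of them. Over all 14,077 computed steps in which one molecule becomes another, whatever their class, none larger than 26 non-hydrogen atoms, the corrections centre on a median of 0.0 kcal/mol, with four in five between -0.9 kcal/mol and +1.8 kcal/mol; where no class is known, nothing is added to the electronic reaction energy; keep a margin of 1.8 kcal/mol. +1.8 kcal/mol is the median correction of 90 counted steps of this one class; four in five of them lie from +1.1 kcal/mol to +2.8 kcal/mol; the step told here stands inside that range. For a further step of the class: add 1.8 kcal/mol to its electronic reaction energy to obtain the one with zero-point energy; margin 1.0 kcal/mol, as far as that range reaches from the median; it is the correction's spread that the margin measures: how accurate the reaction energy is at this level is another matter. Worked on this step, the rule by the count of molecules keeps -29.6 kcal/mol; computed: -27.9 kcal/mol; 1.7 kcal/mol apart, inside the count's margin of 1.8 kcal/mol. The class's rule on this step: -29.6 kcal/mol plus 1.8 kcal/mol gives -27.8 kcal/mol, 0.1 kcal/mol from the computed -27.9 kcal/mol, inside the class's margin of 1.0 kcal/mol; of the two the class's rule lands nearer.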